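`C[C:3]1=[CH:8][CH2:7][S:9](=O)(=O)[CH2:4][CH:2]=[C:5]1c1ccoc1`

C7-S9 and C4-S9 are the bonds that have to break in `C[C:3]1=[CH:8][CH2:7][S:9](=O)(=O)[CH2:4][CH:2]=[C:5]1c1ccoc1>>C/[C:3]([CH:8]=[CH2:7])=[C:5](\c1ccoc1)[CH:2]=[CH2:4].O=[S:9]=O`. As drawn, from left to right, this step is a cheletropic loss of sulfur dioxide from a 2,7-dihydrothiepine 1,1-dioxide to a hexa-1,3,5-triene whose middle double bond is cis along the chain. In the triene that forms, the chain runs cis through the middle double bond, so the two other groups on that bond, one of them a methyl group, stand cis to each other; whether the bond is labelled E or Z depends only on the priority ranks of its groups. The reactant is a single seven-membered ring of six carbons and one sulfur, and it carries a furan ring as a substituent. Its sulfur, S9, bears two oxygens, each drawn with a double bond, and stands between C7 and C4, each of which bears two hydrogens. On one arm of the ring, C7 is joined to C8, and C8 is joined to C3 by a double bond. On the other arm, C4 is joined to C2, and C2 is joined to C5 by a double bond. A single bond between C3 and C5 closes the ring. C3 bears a methyl group, and C5 bears the furan ring, attached through a carbon one atom removed from the ring oxygen. C8 and C2 each bear one hydrogen. The product side holds two molecules: sulfur dioxide, made up of S9 and its two oxygens, and an open chain of six carbons in the sequence C7, C8, C3, C5, C2, C4. The drawing has no new bond between atoms that were unbonded in the reactant. C7-C8 rises to a double bond, as does C2-C4, and C3-C5 rises to a double bond in the middle of the chain. C8-C3 drops to a single bond, as does C5-C2. C7 and C4 are the methylene ends of the chain. One set of geometries, optimised at B3LYP-D3(BJ)/def2-SVP, serves both levels; by reaction energy is meant the difference between the separate, relaxed molecules of the two sides; electronic energies in the gas phase are used throughout. The reaction energy of this step is 8.3 kcal/mol at B3LYP/def2-SVP, 16.8 kcal/mol at B3LYP-D3(BJ)/def2-SVP, a shift of +8.5 kcal/mol. Within the class, over 137 counted steps, shifts run from +8.4 kcal/mol to +9.9 kcal/mol in eight cases of ten, with a median of +8.9 kcal/mol; among those counted, this step lies inside that span. For a further step of this class, its reaction energy at B3LYP/def2-SVP plus 8.9 kcal/mol stands for the one at B3LYP-D3(BJ)/def2-SVP, usually to within 1.0 kcal/mol, as far as that span reaches from the median; such a margin covers the move from one level to the other and says nothing of the error left at the second. Applied to this step, the rule turns 8.3 kcal/mol into 17.2 kcal/mol (plus 8.9 kcal/mol), against 16.8 kcal/mol at B3LYP-D3(BJ)/def2-SVP; the two values lie 0.4 kcal/mol apart, inside the margin.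

How often such an estimate holds was counted on some computed cases of the class; for further cases it may hold less often.

With the geometries unchanged, a better level, ωB97M-V/def2-TZVP, gives this step a reaction energy of +24.3 kcal/mol.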